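`C[C:8]1=[C:5](c2cccc([N+](=O)[O-])c2)[CH2:6][O:3][S@:1](=O)[CH2:4]1>>C[C:8]([C:5](c1cccc([N+](=O)[O-])c1)=[CH2:6])=[CH2:4].O=[S:1]=[O:3]`

`C[C:8]1=[C:5](c2ccccc2F)[CH2:6][O:3][S@:1](=O)[CH2:4]1>>C[C:8]([C:5](c1ccccc1F)=[CH2:6])=[CH2:4].O=[S:1]=[O:3]`

Taken from left to right as drawn, the one reaction is a retro-hetero-Diels-Alder loss of sulfur dioxide from a sultine to a diene and so is the other.

The 3-nitrophenyl member and the 2-fluorophenyl member each have one molecule on the left-hand side: a six-membered ring that runs through C8, C5, C6, O3, S1 and C4 and closes back on C8. In this ring, C8 and C5 are joined by a double bond, C8 carries a methyl group, and S1 carries an oxygen outside the ring through a double bond. The right-hand side of each member holds two molecules: an open carbon chain running C4, C8, C5, C6, with C4 and C6 as its methylene ends, and sulfur dioxide, built from S1, O3 and that outer oxygen. Two bonds of the ring break, C4-S1 and C6-O3. No bond joins two atoms that stood unbonded on the left-hand side. C4-C8 rises to a double bond, C5-C6 rises to a double bond and O3-S1 rises to a double bond, while C8-C5 drops to a single bond. The one group that is changed is the phenyl group on C5, a 3-nitrophenyl group in the one member and a 2-fluorophenyl group in the other. On both sides of each reaction, this group sits directly on C5, an atom whose bonds change. Its nitro group stands further off, meta to the phenyl carbon attached to C5; its fluorine stands ortho to that carbon.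

A difference of 1.0 kcal/mol or less is too close to call; above that, the lower reaction energy is the more negative or less positive one; the level B3LYP-D3(BJ)/def2-SVP and electronic energy are common to the four reaction energies; either member's reaction energy is a difference between the separate, relaxed molecules of the two sides: right-hand side less left-hand side; in the solvent model no structure is relaxed again: reactants and products stand as optimised in the gas phase.

In the gas phase, 16.5 kcal/mol is computed as the reaction energy of the 3-nitrophenyl member, 17.8 kcal/mol as that of the 2-fluorophenyl member; the 3-nitrophenyl member's reaction energy is the lower of the two, by 1.3 kcal/mol.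

The 3-nitrophenyl member has a reaction energy of 17.1 kcal/mol in a conductor-like polarizable continuum model of toluene, the 2-fluorophenyl member one of 18.0 kcal/mol; neither is named as the lower, since 0.9 kcal/mol is too close to call.

On paper, the 2-fluorophenyl member's reaction forwards and the 3-nitrophenyl member's backwards add up to an exchange, whose energy is the 2-fluorophenyl member's reaction energy less the 3-nitrophenyl member's.

Putting the conductor-like model of toluene in place of the gas phase shifts the 3-nitrophenyl member's reaction energy by +0.6 kcal/mol and the 2-fluorophenyl member's by +0.2 kcal/mol; the difference was +1.3 kcal/mol and becomes +0.9 kcal/mol: a change of 0.4 kcal/mol.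

In this class, where 240 pairs of 221 reactions are counted, one reaction energy shifts by 0.3 kcal/mol and a pair's difference by 0.2 kcal/mol (median sizes); in eight pairs out of ten the difference changes by 0.4 kcal/mol at most; for the 132 pairs that can be ranked in the gas phase, the ranking in the conductor-like model of toluene is the same in 125, reversed in none and too close to call in 7; this pair is part of that count.

Given a further pair from this class, the difference in the conductor-like model of toluene can be put equal to the one in the gas phase, a rule that is off by 0.4 kcal/mol or less eight times out of ten; the lower member stays the lower in 125 of 132 pairs that can be ranked; the 0.2 kcal/mol of a difference compares with 0.3 kcal/mol for a reaction energy on its own: larger, though not double; what is measured is the change of medium, not the error of the continuum model.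

This pair: a change of 0.4 kcal/mol in the difference, within the 0.4 kcal/mol that covers eight pairs in ten; the 3-nitrophenyl member lies lower in the gas phase, while in the conductor-like model of toluene no lower member can be named.

How often such an estimate holds was counted on some computed cases of the class; for further cases it may hold less often.

A basis as small as def2-SVP describes oxidised sulfur poorly. B3LYP-D3(BJ)/def2-SVP puts the gas-phase reaction energies too high: on the same geometries ωB97M-V/def2-TZVP gives +10.0 kcal/mol for the 3-nitrophenyl member and +11.0 kcal/mol for the 2-fluorophenyl member.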